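How does this ring come apart, and do its bonds go all at once or one after the other?

Let us start with what the drawing itself tells you, and take it slowly. The reaction is `CCC(=O)C[CH2:7][c:4]1[n:6][o:1][c:2](=O)[o:8]1>>CCC(=O)C[CH2:7][N:6]=[C:4]=[O:8].O=[C:2]=[O:1]`. On the left, C4 is a ring carbon, and it carries the side chain through C7, a methylene carbon. One further methylene carbon separates C7 from a ketone group. Go round the ring with your finger and you count five atoms: C4, N6, O1, C2 and O8. C4 sits between N6 and O8, N6 is bonded to O1, and C2 sits between O1 and O8 and carries a carbonyl oxygen of its own. On the right, C7 is bonded to N6, C4 sits between N6 and O8 in the isocyanate, and C2 and O1 stand apart as carbon dioxide. So C7-N6 forms, while C7-C4, N6-O1 and C2-O8 break: one new bond and three lost. C4-O8 rises to a double bond, and so does O1-C2.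

The step drawn here, read from left to right, is a loss of carbon dioxide from a dioxazolone to an isocyanate (the Lossen type).

Now ask what one would expect from these structures alone. Here is what a forecaster working from the drawing expected. The forecaster reasoned that the alkyl group would have an incentive to shift only once N6 had lost its oxygen partner. It reasoned that C2-O8 should therefore change earlier than C7-C4. It concluded that the path should have two stages: the ring would open and carbon dioxide would depart, and then the alkyl shift would complete. The transition state should lie at the centre of the path, with the ring bonds partly broken and the alkyl group only starting to move. The forecaster inferred the height of the barrier from the sustained heating that such rings were thought to need.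

Let us walk along the path as the calculation draws it. Two conventions come in here. Unless something else is named, an energy here is an electronic energy at B3LYP-D3(BJ)/def2-SVP in the gas phase, and a barrier is counted from the minimum at the reactant end of the path. Bond orders are Wiberg bond orders in the IAO basis. Keep your eye on four pairs of atoms: the two ring bonds that break, the bond that ties C7 to C4, and the pair C7 and N6. Look at where these atoms stand near the start of the stretch in which the bonds change. 2% into the stretch of the path in which the bonds change, the electronic energy at B3LYP-D3(BJ)/def2-SVP in the gas phase stands at 8.6 kcal/mol above the minimum at the reactant end of the path; C7-N6 is 2.41 Å long (bond order 0.01), C7-C4 is 1.51 Å long (1.00), N6-O1 is 1.47 Å long (0.93), C2-O8 is 1.57 Å long (0.78).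

Write those four lengths and four bond orders down in a row, as a habit worth having. You can then set each new point beneath them and see for yourself which numbers have moved. Where does the top of the climb lie? The transition state lies at 40% of the stretch of the path in which the bonds change. And what do the four pairs look like up there? 40% into the stretch of the path in which the bonds change, the electronic energy at B3LYP-D3(BJ)/def2-SVP in the gas phase stands at 38.6 kcal/mol above the minimum at the reactant end of the path; C7-N6 is 2.20 Å long (bond order 0.15), C7-C4 is 1.56 Å long (0.82), N6-O1 is 1.93 Å long (0.34), C2-O8 is 2.21 Å long (0.16). The blind forecast that the transition state would be central holds: judged by how far the bond changes have come, the transition state is central.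

How high is that top? The step faces a barrier in electronic energy above the minimum at the reactant end of the path at B3LYP-D3(BJ)/def2-SVP in the gas phase that comes to 38.6 kcal/mol. Beside it stands a barrier in electronic energy above the minimum at the reactant end of the path at ωB97M-V/def2-TZVP//B3LYP-D3(BJ)/def2-SVP in the gas phase that comes to 41.9 kcal/mol. As for the height of the climb, the blind forecast of 32.0 kcal/mol for the barrier in electronic energy above the minimum at the reactant end of the path at B3LYP-D3(BJ)/def2-SVP in the gas phase lies 6.6 kcal/mol under the calculated value.

Now to your second question: do the four bonds change together or one after the other? Ask of each bond one plain thing: where on the stretch does it stand at the midpoint of its change? For the ring bonds, C2-O8 reaches half of its change at 18% of the stretch of the path in which the bonds change, and N6-O1 reaches half of its change at 32% of that stretch. Now the two bonds at C7: C7-C4 reaches half of its change at 61% of that stretch, and C7-N6 reaches half of its change at 66% of that stretch. The blind forecast that C2-O8 would change before C7-C4 along the path holds: along the path C7-C4 lags behind C2-O8. Along the path N6-O1 changes before C7-C4, and along the path C2-O8 changes before C7-N6. The same picture can be read at the saddle point: C2-O8 is further along than C7-C4 at the transition state, and at the transition state, C7-C4 is less advanced than N6-O1. One thing remains to settle about the shape of the path. The blind forecast that the path would run in two stages does not hold: the path has a single stage.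

Now go to the far side of the transition state and look at C7, the carbon that the drawing moves from C4 to N6. 98% into the stretch of the path in which the bonds change, the electronic energy at B3LYP-D3(BJ)/def2-SVP in the gas phase stands at 13.0 kcal/mol below the minimum at the reactant end of the path; C7-N6 is 1.54 Å long (bond order 0.86), C7-C4 is 2.05 Å long (0.09), N6-O1 is 2.76 Å long (0.00), C2-O8 is 2.58 Å long (0.01). Note that the point at 98% of that stretch is not the path's end: its energy stands 30.9 kcal/mol above the minimum at the product end of the path. The step has a -43.9 kcal/mol reaction energy in electronic energy between the minima at the two ends of the path at B3LYP-D3(BJ)/def2-SVP in the gas phase.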